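`COc1cccc([N+:1]([BH3-:8])=[C:4](C)C)c1`

On the reactant side, N1 bears a methoxyphenyl ring, with the methoxy group meta to N1, and a boron, B8, that holds three hydrogens, H8 among them; C4, doubly bonded to N1, bears two methyl groups: `COc1cccc([N+:1]([BH3-:8])=[C:4](C)C)c1>>COc1cccc([N:1]([BH2:8])[CH:4](C)C)c1`. As drawn, from left to right, this step is a hydride shift from boron to carbon in the Lewis adduct of a borane and an imine. The step starts from the Lewis adduct of the borane and the imine, and the B-N bond stays; the saddle point and the path are computed here for that adduct alone, in the gas phase. The reactant carries two formal charges of opposite sign, positive on N1 and negative on B8, and is neutral overall. The partners of C4 in this structure are N1 and the two methyl carbons. The product is a neutral amine with no formal charges, and its N1 has three single bonds: to the ring, to B8 and to C4. In the product, B8 holds two hydrogens, and C4 holds the former H8 beside its two methyl groups. The group on N1 in the product is an isopropyl group. The new bond on the product side is H8-C4. The bond that is gone is B8-H8: H8 passes from B8 to C4. C4-N1 drops to a single bond. B8 has four partners in the reactant and three in the product; C4 has three in the reactant and four in the product. A reaction energy is the difference between the reactant and the product, each at its lowest located minimum; electronic energies in the gas phase are used throughout; only the level of the energy changes: the geometries are those of B3LYP-D3(BJ)/def2-SVP. This step's reaction energy is -23.5 kcal/mol at B3LYP-D3(BJ)/def2-SVP and -22.0 kcal/mol at B3LYP-D3(BJ)/def2-TZVP: the reaction energy shifts by +1.5 kcal/mol. Within the class, over 90 counted steps, shifts run from +0.9 kcal/mol to +1.6 kcal/mol in eight cases of ten, with a median of +1.3 kcal/mol; this step is among those counted and lies inside that span. Given a further step of the class, the estimate of the reaction energy at B3LYP-D3(BJ)/def2-TZVP is the value at B3LYP-D3(BJ)/def2-SVP plus 1.3 kcal/mol, with a margin of 0.4 kcal/mol, that span's farthest reach from its median; it is the shift's spread that the margin measures: how near either level comes to the true value is another matter. Applied to this step, the rule turns -23.5 kcal/mol into -22.2 kcal/mol (plus 1.3 kcal/mol), against -22.0 kcal/mol at B3LYP-D3(BJ)/def2-TZVP, a gap of 0.2 kcal/mol, inside the margin.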